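`C1CC1[S@:8]([S:5][CH3:9])=[O:2]`

On the sulfinyl sulfur S8 of the drawn reactant sits a cyclopropyl ring, and on the neighbouring sulfur S5 a methyl group, with C9 as its carbon and H9 as one of its hydrogens: `C1CC1[S@:8]([S:5][CH3:9])=[O:2]>>[CH2:9]=[S:5].C1CC1[S:8][OH:2]`. The step drawn here, read from left to right, is a syn elimination of a thiosulfinate over five centres, giving a thiocarbonyl compound and a sulfenic acid. The left side is the single molecule `[CH3:9][S:5][S@:8](=[O:2])C1CC1`, in which the sulfinyl oxygen O2 stands on S8 and S8 is joined to S5. The right side holds two molecules: thioformaldehyde, `[CH2:9]=[S:5]`, built from C9, S5 and the two other methyl hydrogens, and the sulfenic acid `[OH:2][S:8]C1CC1`, which holds S8, O2 and H9. H9-O2 is the new bond on the product side, while H9-C9 and S5-S8 are lost. C9-S5 rises to a double bond. The sulfur-oxygen link is drawn double in the reactant and single in the sulfenic acid. S8 is drawn as a stereocentre in the reactant, and the drawing of the sulfenic acid gives it no stereodescriptor. Everything here is at B3LYP-D3(BJ)/def2-SVP in the gas phase, the geometries and harmonic frequencies too; the class is one in which one molecule becomes two; the two reaction energies told here are taken between the separate, relaxed molecules of the two sides, as the product side's energy less the reactant side's; each species counts as an ideal gas at 1 atm, 298.15 K. This step's reaction energy is 22.8 kcal/mol in electronic energy and 8.8 kcal/mol in free energy: a correction of -14.0 kcal/mol. -12.0 kcal/mol is the entropy term by itself: splitting one molecule into two trades vibration for translation and rotation; beside the entropy term stands -2.0 kcal/mol of zero-point energy and thermal enthalpy. For the 8,144 computed steps of whatever class in which one molecule becomes two, the largest with 24 non-hydrogen atoms, the middle one of the corrections is -15.1 kcal/mol; four in five stay between -17.1 kcal/mol and -13.3 kcal/mol; for a similar step of a class not counted here: take 15.1 kcal/mol off its electronic reaction energy; margin 2.0 kcal/mol. That margin comes from the steps counted, most of which lose a small molecule, and does not hold for every class: many steps that split a molecule take off about 18 kcal/mol. -14.2 kcal/mol is the median correction of 83 counted steps of this one class; four in five of them lie from -15.4 kcal/mol to -13.5 kcal/mol; this step lies inside that range. For a further step of the class: take 14.2 kcal/mol off its electronic reaction energy to obtain the one in free energy; margin 1.2 kcal/mol (how far that range reaches from its median); such a margin covers the correction alone and says nothing of how accurate either reaction energy is. Worked on this step, the rule by the count of molecules gives 7.7 kcal/mol; computed: 8.8 kcal/mol; 1.1 kcal/mol apart, inside the count's margin of 2.0 kcal/mol. The class's rule yields 22.8 kcal/mol less 14.2 kcal/mol, that is 8.6 kcal/mol, and leaves 0.2 kcal/mol to the computed 8.8 kcal/mol: inside the class's margin of 1.2 kcal/mol; of the two the class's rule lands nearer.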